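The forecaster saw only the drawn structures, the bonds that change, the level, the medium and what was asked; it saw no number of the calculation. Here is what anyone can read off. The reactant is `CC(=O)O[C:9]1=[CH:2][CH2:4][S:3](=O)(=O)[CH2:6]1`, a five-membered ring of C9, C2, C4, S3 and C6, with a double bond between C9 and C2, two oxo groups on S3 and the ester group on C9. The products are the diene `[CH2:4]=[CH:2][C:9](=[CH2:6])OC(C)=O` and sulfur dioxide, `O=[S:3]=O`. C4-S3 and C6-S3 break, C4-C2 and C9-C6 rise to double bonds, and C2-C9 drops to a single bond.

The forecaster pictured both carbon-sulfur bonds breaking in one concerted extrusion of the sulfur. It expected the electrons of those bonds to flow into the new pi bonds between C2 and C4 and between C9 and C6. The forecaster judged the barrier to be that of a neutral pericyclic fragmentation, because the bonds would break in one step with little charge separation.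

Next, the two breaking bonds. The forecaster reasoned that C4 and C6 would take on some allylic character at the transition state. Character at C4 should spread through C2 onto C9, where the oxygen of the ester group could donate. Character at C6 should spread through C9 onto C2 and would find that oxygen on the central atom, where it should help less. The forecaster concluded that C4-S3 should run slightly ahead of C6-S3. It expected both bonds to be stretched by a comparable share, with C4-S3 a little past C6-S3.

Last, the look of the transition state. The forecaster argued that the diene skeleton would already be in place and need only flatten, with the sulfur partly gone. It concluded that the transition state should sit between reactant and product, at neither end.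

Now the calculation. The level is ωB97M-V/def2-TZVP//B3LYP-D3(BJ)/def2-SVP in the gas phase and the energies are given in electronic energy, unless something else is named; a barrier is counted from the reactant at its lowest located minimum. On the route from ring to diene, the path runs in one stage. The climb comes out as a 33.7 kcal/mol barrier in electronic energy above the reactant at its lowest located minimum at ωB97M-V/def2-TZVP//B3LYP-D3(BJ)/def2-SVP in the gas phase. The blind forecast of 34.0 kcal/mol for the barrier in electronic energy above the reactant at its lowest located minimum at ωB97M-V/def2-TZVP//B3LYP-D3(BJ)/def2-SVP in the gas phase lies 0.3 kcal/mol over the calculated value and counts as a hit. For the step as a whole, the calculation puts a 17.2 kcal/mol reaction energy in electronic energy between the separate, relaxed molecules of the two sides at ωB97M-V/def2-TZVP//B3LYP-D3(BJ)/def2-SVP in the gas phase.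

On to the geometry. The ring starts from a C4-S3 distance of 1.84 Å at the reactant end of the path and reaches a C4-S3 distance of 2.42 Å at the transition state. The forecast of 2.45 Å for C4-S3 is 0.03 Å longer than the calculated value and counts as a hit. The other carbon-sulfur bond runs from a C6-S3 distance of 1.84 Å at the reactant end of the path to a C6-S3 distance of 2.20 Å at the transition state. The forecast of 2.35 Å for C6-S3 is 0.15 Å longer than the calculated value and counts as a hit.

Bond orders and charges come next. The bond orders are of Wiberg's kind, in the IAO basis and the charges are IAO charges, at B3LYP-D3(BJ)/def2-SVP. The two carbon-sulfur bonds stand at C4-S3 with a bond order of 0.30 at the transition state and C6-S3 with a bond order of 0.41. The three carbon-carbon bonds in play stand at C4-C2 with a bond order of 1.43, C9-C6 with a bond order of 1.30 and C2-C9 with a bond order of 1.43. On the sulfur, the calculation has S3 with a charge of 1.92 e at the reactant end of the path and S3 with a charge of 1.52 e at the transition state. The carbon end next to C2 has C4 with a charge of -0.44 e at the reactant end of the path and C4 with a charge of -0.30 e at the transition state. The carbon end next to C9 has C6 with a charge of -0.46 e at the reactant end of the path and C6 with a charge of -0.37 e at the transition state.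

How far along is the saddle point? C4-S3 stands at 60% of its change in bond order, and C6-S3 stands at 47% of its change in bond order. The two breaking bonds have made 54% of their change in bond order on average. The blind forecast that the transition state would be central holds: the transition state is central.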